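The starting molecule is a propyl ester of an imidic acid: its central carbon bears an imine nitrogen with one hydrogen, a hydrazine group and the oxygen of the propoxy chain. The labelled reaction is `[H]/[N:9]=[C:4](/NN)O[CH2:8][CH2:5][CH3:7]>>NN[C:4]1([NH2:9])O[CH2:8]1.[CH2:7]=[CH2:5]`. The products as drawn are an epoxide with an amino and a hydrazine group on one ring carbon, and ethene. C8-C4 and N9-H7 form; C8-C5 and C7-H7 break.

The epoxide and ethene stay neighbours: where the path ends, the product molecules lie side by side in one complex.

In the order reactant end of the path, transition state, product end, the bonds that change have these Wiberg orders (IAO basis, at B3LYP-D3(BJ)/def2-SVP): C8-C4 0.00, 0.31, 0.95; N9-H7 0.00, 0.63, 0.91; C8-C5 1.01, 0.45, 0.00; C7-H7 0.96, 0.26, 0.01; C5-C7 1.03, 1.48, 2.03; C4-N9 1.74, 1.30, 1.04.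

C7-H7 is a bond of the terminal methyl group of the propyl chain, and C8-C4 closes the three-membered ring of the epoxide. In the calculation, of the bonds that form or break, C7-H7, which breaks, has come furthest at the transition state, 73% of its change in bond order, and C8-C4, which forms, least, 32%.

Over the bonds that form or break (C8-C4, N9-H7, C8-C5 and C7-H7), and not over those that only change their order, the synchronicity at the transition state comes to 0.84; at 1 all of them would have gone through the same share of their change in bond order.

The IAO charges on the named atoms, at B3LYP-D3(BJ)/def2-SVP, in e, again at the reactant end of the path, the transition state and the product end: C8 -0.03, -0.22, -0.11; C5 -0.24, -0.21, -0.28; C7 -0.38, -0.47, -0.28; H7 0.14, 0.23, 0.25; N9 -0.57, -0.50, -0.55; C4 0.41, 0.46, 0.39.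

C8 is the methylene carbon next to the oxygen of the chain, and it stays bonded to that oxygen in the epoxide. The computed charges show that of the three places it is at the transition state that C8 is most negative: by 0.19 e against the reactant end of the path, by 0.11 e against the product end.

Taken together, the named atoms bear more charge, whatever its sign, at the transition state than at either end of the path.

The Wiberg orders of an atom's own changing bonds, summed at the reactant end of the path, then at the transition state, then at the product end: C8 (C8-C4 and C8-C5): 1.01, 0.76, 0.95, with its lowest value at the transition state.

Lowest at the transition state, by 0.10 or more against both ends, in 95, neither lowest nor highest by that much in 5, highest in 0: that is how the sum of the orders of an atom's changing bonds stands in every 100 named atoms, in the steps computed for this set as this one was, that have two or more such bonds and are more negative at the transition state than at either end of the path; C8 is among the 95 with the lowest sum at the transition state.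

With the reacting atoms in a ring of six at the transition state, from the methyl hydrogen H7 round to the imine nitrogen N9, the calculation gives a 97.1 kcal/mol barrier in electronic energy above the minimum at the reactant end of the path at ωB97M-V/def2-TZVP//B3LYP-D3(BJ)/def2-SVP in the gas phase.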